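I start with the drawing: `CC[C:4](=O)[N:9](C)/[CH:1]=[N:8]/C(C)(C)C>>CC[C:4](=O)[N:8](C(C)(C)C)/[CH:1]=[N:9]/C`. C4 is a carbonyl carbon with an ethyl group, and it sits on N9. N9 also carries a methyl group. C1 bears one hydrogen and joins N9 to N8. N8 carries the tert-butyl group. The other member is `CC[C:4](=O)[N:9](C)/[CH:1]=[N:8]/c1cccc(Cl)c1`, with a 3-chlorophenyl group on N8. Nothing else differs. The varied group therefore sits directly on an atom that gains a bond.

The bond changes are plain from the drawing. C4-N8 forms. C4-N9 breaks. N9-C1 rises to a double bond. C1-N8 drops to a single bond.

Now I set out what the forecaster made of these structures. The forecaster reasoned that N8 must attack C4 as a nucleophile. It reasoned that a tert-butyl group would keep the lone pair on N8 available. The forecaster argued that the chlorophenyl ring would draw that lone pair away and weaken the attack. The forecaster then pictured a tight transition state with N8 holding C4, C1 and its own group at once. A tert-butyl group could not turn away there, and a flat aryl ring could rotate to relieve the contacts. The forecaster judged that this penalty would outweigh the lost nucleophilicity of the aryl case. It concluded that the 3-chlorophenyl member would have the lower barrier. The forecaster also judged how wide that gap would be.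

Now the energies. Here the level is ωB97M-V/def2-TZVP//B3LYP-D3(BJ)/def2-SVP in the gas phase, energies are told in electronic energy and a barrier is measured from the reactant at its lowest located minimum, save where something else is named. The blind forecast that the 3-chlorophenyl member would have the lower barrier does not hold: the barrier in electronic energy above the reactant at its lowest located minimum at ωB97M-V/def2-TZVP//B3LYP-D3(BJ)/def2-SVP in the gas phase for the 3-chlorophenyl member, 40.6 kcal/mol, is higher than that for the tert-butyl member, 39.5 kcal/mol. The size of the gap comes next: the blind forecast of 3.0 kcal/mol for the gap by which the 3-chlorophenyl member would lie below the other, both barriers taken in electronic energy above the reactant at its lowest located minimum at ωB97M-V/def2-TZVP//B3LYP-D3(BJ)/def2-SVP in the gas phase, came out 4.1 kcal/mol too large. I write the difference down plainly, as the calculation gives it: the barrier in electronic energy above the reactant at its lowest located minimum at ωB97M-V/def2-TZVP//B3LYP-D3(BJ)/def2-SVP in the gas phase of the 3-chlorophenyl member lies 1.1 kcal/mol above that of the tert-butyl member.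

I go to the two transition states. By bond order is meant the Wiberg bond order in the IAO basis, at B3LYP-D3(BJ)/def2-SVP. The change sits on N8. I ask about the bond arriving there, C4-N8, and I add how evenly the bonds move: the two members are about the same in the share of its change in bond order that C4-N8 has made and the synchronicity, all at the transition state. Next I take the bond that breaks, at the far nitrogen: the share of its change in bond order that C4-N9 has made at the transition state of the 3-chlorophenyl member, 54%, is larger than that at the transition state of the tert-butyl member, 43%. I turn to the pair of bonds: the mean share of their change in bond order that the two forming and breaking bonds have made at the transition state of the tert-butyl member, 45%, is smaller than that at the transition state of the 3-chlorophenyl member, 52%.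

I check each member on its own. At the transition state of the tert-butyl member, C4-N8 and C4-N9 are about equally far along. At the transition state of the 3-chlorophenyl member, C4-N9 and C4-N8 are about equally far along. I place the saddle point on the path: the transition state is central in both members.

Where does the step end? The reaction energy in electronic energy between the reactant and the product, each at its lowest located minimum at ωB97M-V/def2-TZVP//B3LYP-D3(BJ)/def2-SVP in the gas phase for the tert-butyl member, 9.3 kcal/mol, and that for the 3-chlorophenyl member, 8.6 kcal/mol, are about the same. I also want the second set of barriers beside these: the barrier in electronic energy above the reactant at its lowest located minimum at B3LYP-D3(BJ)/def2-SVP in the gas phase for the tert-butyl member, 38.6 kcal/mol, and that for the 3-chlorophenyl member, 38.8 kcal/mol, are about the same.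

Does the share of change in C4-N9 at the transition state go with the barrier here?

In this pair the lower barrier in electronic energy above the reactant at its lowest located minimum at ωB97M-V/def2-TZVP//B3LYP-D3(BJ)/def2-SVP in the gas phase goes with the smaller share of its change in bond order that C4-N9 has made at the transition state.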